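In `C[Se@@:6](=[O:1])[C@H:9]1CCC[CH2:8]1`, the selenium atom Se6 carries three groups as drawn: a methyl group, the oxygen O1 on a double bond, and the ring carbon C9 of a saturated five-membered carbocycle. C9 bears one hydrogen besides its two ring neighbours. One of those neighbours is the methylene carbon C8, and H8 is one of the two hydrogens on C8. The remaining three ring carbons are unlabelled methylene groups. The whole step is drawn as `C[Se@@:6](=[O:1])[C@H:9]1CCC[CH2:8]1>>C[Se:6][OH:1].C1C[CH:9]=[CH:8]C1`. The step drawn here, read from left to right, is a selenoxide syn elimination. In the reactant, O1 and H8 stand on different heavy atoms, and the path between them along the drawn bonds runs through Se6, C9 and C8. The drawing has one bond forming and two breaking. The new O1-H8 bond forms on the oxygen of the selenium group. The H8-C8 bond breaks, and C8 keeps its other hydrogen. The C9-Se6 bond breaks, which detaches selenium from the ring. C8-C9 rises to a double bond. One molecule thus becomes two. The selenium product is `C[Se:6][OH:1]`, where Se6 keeps its methyl group and the selenium-oxygen link is drawn single, with O1 now bearing the former H8. The carbon product is `C1C[CH:9]=[CH:8]C1`, a cyclopentene, in which C8 and C9 each bear one hydrogen on the new double bond. The geometries come from B3LYP-D3(BJ)/def2-SVP; the barriers, electronic energies in the gas phase, count from the reactant at its lowest located minimum. This step's barrier is 16.4 kcal/mol at B3LYP/def2-SVP and 16.9 kcal/mol at B3LYP-D3(BJ)/def2-SVP: it moves by +0.5 kcal/mol. In its class, 57 steps computed alike, the same change comes to +0.7 kcal/mol in the median and to between +0.1 kcal/mol and +1.3 kcal/mol in eight of ten: this step lies inside that span. A next step of this class computed alike: its barrier at B3LYP/def2-SVP plus the class's median, give or take 0.6 kcal/mol, is what to expect at B3LYP-D3(BJ)/def2-SVP: it held in eight of ten or more of these steps. For this step the sum is 17.1 kcal/mol and the barrier at B3LYP-D3(BJ)/def2-SVP 16.9 kcal/mol: 0.2 kcal/mol apart, within the allowance; without the median added the miss is 0.5 kcal/mol; this step is one of the 57 steps counted. With the geometries unchanged, a better level, ωB97M-V/def2-TZVP, gives this step a barrier of 24.5 kcal/mol.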